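Which bonds have to be made and broken in `CC[C:4](/[CH:6]=[CH:3]\C)=[O:9].C1[CH:7]=[CH:5]1>>CC[C:4]1=[CH:6][C@H:3](C)[C@H:7]2C[C@H:5]2[O:9]1`? Two bonds form, C3-C7 and O9-C5. Read off the drawing, C7-C5, C4-O9 and C3-C6 each drop to a single bond, and C6-C4 rises to a double bond. The new ring of the product holds O9, C4, C6, C3, C7 and C5, and C7 and C5 also belong to the three-membered ring. As drawn, from left to right, this step is a hetero-Diels-Alder reaction of a heterodiene with an alkene.

Where does the saddle point come from? It was optimised at B3LYP-D3(BJ)/def2-SVP, as were the minima on both sides, and at the saddle point the reacting atoms form a ring of six atoms, with the endo shape. Every other level here is a single point on those geometries. A sceptic now has to ask what a barrier is worth when it carries the name of one level. Which way, and by how much, does the number shift at each of the others? What does a change of basis set do once the functional is held? What follows is electronic energy at B3LYP-D3(BJ)/def2-SVP in the gas phase, with each barrier counted from the separated molecules, wherever nothing else is named.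

Begin with the case in which the basis set stays and the functional is changed. Going from B3LYP-D3(BJ)/def2-SVP to PBE0-D3(BJ)/def2-SVP//B3LYP-D3(BJ)/def2-SVP, in electronic energy in the gas phase, lowers the barrier, counted from the separated molecules, by 1.4 kcal/mol. What happens when that functional is paired with the other basis set? Going from B3LYP-D3(BJ)/def2-SVP to PBE0-D3(BJ)/def2-TZVP//B3LYP-D3(BJ)/def2-SVP, in electronic energy in the gas phase, moves the barrier, counted from the separated molecules, by 0.6 kcal/mol: the two values count as about the same. Does a third functional bring a shift of its own? Going from B3LYP-D3(BJ)/def2-SVP to M06-2X/6-311+G(d,p)//B3LYP-D3(BJ)/def2-SVP, in electronic energy in the gas phase, raises the barrier, counted from the separated molecules, by 4.2 kcal/mol. A fourth functional comes next, on that same basis set. Going from B3LYP-D3(BJ)/def2-SVP to ωB97X-D/6-311+G(d,p)//B3LYP-D3(BJ)/def2-SVP, in electronic energy in the gas phase, raises the barrier, counted from the separated molecules, by 5.7 kcal/mol. One question remains for this functional, the case of the other basis set. Going from B3LYP-D3(BJ)/def2-SVP to ωB97X-D/def2-TZVP//B3LYP-D3(BJ)/def2-SVP, in electronic energy in the gas phase, raises the barrier, counted from the separated molecules, by 6.9 kcal/mol.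

With the shifts known, what are the barriers themselves? The optimised saddle point carries a barrier that comes to 10.2 kcal/mol above the separated molecules, in electronic energy at B3LYP-D3(BJ)/def2-SVP in the gas phase. The first single point gives a barrier that comes to 8.8 kcal/mol above the separated molecules, in electronic energy at PBE0-D3(BJ)/def2-SVP//B3LYP-D3(BJ)/def2-SVP in the gas phase. Its companion gives a barrier that comes to 10.8 kcal/mol above the separated molecules, in electronic energy at PBE0-D3(BJ)/def2-TZVP//B3LYP-D3(BJ)/def2-SVP in the gas phase. Next stands a barrier that comes to 14.4 kcal/mol above the separated molecules, in electronic energy at M06-2X/6-311+G(d,p)//B3LYP-D3(BJ)/def2-SVP in the gas phase. The calculation then has a barrier that comes to 15.9 kcal/mol above the separated molecules, in electronic energy at ωB97X-D/6-311+G(d,p)//B3LYP-D3(BJ)/def2-SVP in the gas phase. The series closes with a barrier that comes to 17.1 kcal/mol above the separated molecules, in electronic energy at ωB97X-D/def2-TZVP//B3LYP-D3(BJ)/def2-SVP in the gas phase.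

What remains to be known is the energy between the two ends of the step, taken in the same order. The optimised minima give a reaction energy of -53.1 kcal/mol between the separate, relaxed molecules of the two sides, in electronic energy at B3LYP-D3(BJ)/def2-SVP in the gas phase. The first single point brings a reaction energy of -62.0 kcal/mol between the separate, relaxed molecules of the two sides, in electronic energy at PBE0-D3(BJ)/def2-SVP//B3LYP-D3(BJ)/def2-SVP in the gas phase. Its companion brings a reaction energy of -57.5 kcal/mol between the separate, relaxed molecules of the two sides, in electronic energy at PBE0-D3(BJ)/def2-TZVP//B3LYP-D3(BJ)/def2-SVP in the gas phase. Next comes a reaction energy of -53.3 kcal/mol between the separate, relaxed molecules of the two sides, in electronic energy at M06-2X/6-311+G(d,p)//B3LYP-D3(BJ)/def2-SVP in the gas phase. The calculation then yields a reaction energy of -53.0 kcal/mol between the separate, relaxed molecules of the two sides, in electronic energy at ωB97X-D/6-311+G(d,p)//B3LYP-D3(BJ)/def2-SVP in the gas phase. The final entry is a reaction energy of -53.0 kcal/mol between the separate, relaxed molecules of the two sides, in electronic energy at ωB97X-D/def2-TZVP//B3LYP-D3(BJ)/def2-SVP in the gas phase.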